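We begin at the reactant end of the path, with every bond still as drawn on the board: `C=[CH:3]C.[H]/N=[C:5](/N)[N:8](C)N>>C[NH:8]N.[H]/N=[C:5](/N)[C:3](=C)C`. Let us take the left side atom by atom. C3 is the inner carbon of the double bond, and it carries a methyl group and H3. C5 is the central carbon of the other molecule: around it stand a doubly bonded nitrogen, an amino group and N8, and N8 in turn bears a methyl group and a second amino group. Now the right side. C3 is bonded to C5, its double bond to the methylene end is still drawn, and the former H3 is bonded to N8. C5 keeps its doubly bonded nitrogen and its amino group, and N8 keeps its methyl group and its amino group, now in a small molecule of its own. So C5-C3 forms and N8-H3 forms, while C3-H3 breaks and N8-C5 breaks. That makes two bonds formed and two lost, and all four run among the same atoms: C3, H3, N8 and C5. In the calculation these reacting atoms form a ring of four atoms at the transition state.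

We need two conventions on the board before any heights go up. For the energies, barriers are counted from the complex of the two partners; unless something else is named they are given in electronic energy, in the gas phase, at B3LYP-D3(BJ)/def2-SVP. For the bonds, the bond orders are of Wiberg's kind, in the IAO basis.

Let us keep our eyes on C3, H3, N8 and C5. 2% into the stretch of the path in which the bonds change, the electronic energy at B3LYP-D3(BJ)/def2-SVP in the gas phase stands at 20.1 kcal/mol above the complex of the two partners; C5-C3 is 2.59 Å long (bond order 0.01), N8-H3 is 1.77 Å long (0.05), C3-H3 is 1.08 Å long (0.87), N8-C5 is 1.48 Å long (0.97).

Where does the transition state lie? The transition state comes at 44% of the stretch of the path in which the bonds change. As for its character, judged by how far the bond changes have come at the transition state, 53% on average (under 40% early, over 60% late), the transition state is central; the per cent of the stretch says where it lies on the way, which is another measure.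

How high is this saddle point? The calculation gives an 86.0 kcal/mol barrier in electronic energy above the complex of the two partners at B3LYP-D3(BJ)/def2-SVP in the gas phase. Beside it we write a 90.5 kcal/mol barrier in electronic energy above the complex of the two partners at ωB97M-V/def2-TZVP//B3LYP-D3(BJ)/def2-SVP in the gas phase.

Of the two bonds that form, which has come further at the transition state? N8-H3 is further along than C5-C3 at the transition state.

And of the two bonds that break, which has come further there? At the transition state, C3-H3 is further along than N8-C5.

Along the path the bonds change in one stage.

Then we go on along the path and look at H3 and C5 once more, each with its two neighbours in the ring. 51% into the stretch of the path in which the bonds change, the electronic energy at B3LYP-D3(BJ)/def2-SVP in the gas phase stands at 81.4 kcal/mol above the complex of the two partners; C5-C3 is 2.09 Å long (bond order 0.52), N8-H3 is 1.05 Å long (0.76), C3-H3 is 1.80 Å long (0.10), N8-C5 is 1.78 Å long (0.49).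

At 51% of that stretch the path is not yet at its end: the energy there lies 84.4 kcal/mol above the minimum at the product end of the path. For the step as a whole, the calculation puts down a -3.0 kcal/mol reaction energy in electronic energy between the minima at the two ends of the path at B3LYP-D3(BJ)/def2-SVP in the gas phase.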